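`CC[N:9]=[N+:2]=[N-:1].COCC[C:4]#[CH:5]`

An ethyl group sits on N9, one end of the chain of nitrogens N9, N2 and N1; N1, at the other end of that chain, carries no substituent. As drawn, N2 bears a formal positive charge and N1 a formal negative one. In the second molecule, C4 and C5 are joined by a triple bond: C4 bears a two-carbon chain that ends in a methoxy group, and C5 bears a hydrogen atom.

The step as drawn runs like this: `CC[N:9]=[N+:2]=[N-:1].COCC[C:4]#[CH:5]>>CC[n:9]1[n:2][n:1][cH:5][c:4]1CCOC`. As drawn, from left to right, this step is a 1,3-dipolar cycloaddition of an azide to an alkyne.

Two bonds form, N9-C4 and N1-C5, so the chain of nitrogens and the pair of carbons close into one ring. N9 ends up bonded to C4, the carbon with the side chain, and N1 to C5, the carbon with the hydrogen. The ethyl group on N9 and the side chain on C4 stand on neighbouring ring atoms, and the hydrogen on C5 stays on its carbon. N9-N2, N2-N1 and C4-C5 are there on the left and remain as ring bonds on the right. Neither formal charge of the left side appears in the ring on the right. What goes on between the two ends is beyond the drawing, and for that the calculation takes over.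

The setting, unless another is named: electronic energy, B3LYP-D3(BJ)/def2-SVP, the gas phase, with a barrier measured from the complex of the two partners. By bond order is meant the Wiberg bond order in the IAO basis. Two atom pairs are the ones to watch, N9 with C4 and N1 with C5. 4% into the stretch of the path in which the bonds change, the electronic energy at B3LYP-D3(BJ)/def2-SVP in the gas phase stands at 14.0 kcal/mol above the complex of the two partners; N9-C4 is 2.47 Å long (bond order 0.07), N1-C5 is 2.47 Å long (0.08).

Where does the transition state lie on this path? The transition state comes at 30% of the stretch of the path in which the bonds change.

How high does it stand? In the calculation, the climb comes out as a barrier of 20.3 kcal/mol at B3LYP-D3(BJ)/def2-SVP in the gas phase, in electronic energy, above the complex of the two partners. Beside it stands a barrier of 24.0 kcal/mol at ωB97M-V/def2-TZVP//B3LYP-D3(BJ)/def2-SVP in the gas phase, in electronic energy, above the complex of the two partners.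

How far have the forming bonds come at that saddle point? Early or late is judged here by the bond orders: on average the two forming bonds have come 22% of their way at the transition state (early under 40%, late over 60%), which makes it early; the place on the way, in per cent of the stretch, is a second measure.

Along the path the bonds change in one stage. What do N9-C4 and N1-C5 look like beyond the transition state, near the close of the stretch? 99% into the stretch of the path in which the bonds change, the electronic energy at B3LYP-D3(BJ)/def2-SVP in the gas phase stands at 55.2 kcal/mol below the complex of the two partners; N9-C4 is 1.47 Å long (bond order 1.17), N1-C5 is 1.38 Å long (1.31). The path goes on beyond the point at 99% of that stretch: the energy there is still 12.7 kcal/mol above the minimum at the product end of the path. For the step as a whole, the calculation finds a reaction energy of -67.9 kcal/mol at B3LYP-D3(BJ)/def2-SVP in the gas phase, in electronic energy, between the minima at the two ends of the path.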